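Let us begin with what is drawn on the board: `C1N(C([CH2:5]N2C([C@](C)(c3ccccc3)CC2=O)=O)=O)CCOC1.O=C1c2ccccc2C([N:2]1[O:4])=O>>[C@]1(CC(N(C1=O)[CH:5]C(=O)N1CCOCC1)=O)(C)c1ccccc1.c1ccc2C(=O)[N:2]([OH:4])C(=O)c2c1`. On the left stands the substrate. Its ring nitrogen carries C5, and C5 also carries the carbonyl carbon of the morpholine amide. Beside it stands the phthalimide oxyl, with its radical on O4 and O4 bonded to N2. On the right, the former H5 sits on O4 and the radical sits on C5. So H5-O4 forms and C5-H5 breaks.

The drawing shows a hydrogen atom transfer to the phthalimide N-oxyl radical.

Suppose we have only these drawings. The forecaster saw the structures, the changing bonds, the method and what was asked, and no number. The forecaster reasoned that the radical at C5 should gain some stabilisation from both neighbours. It thought that the imide carbonyl groups would tie up the nitrogen lone pair and weaken that help. The forecaster judged that C5-H5 would be about as strong as the oxygen-hydrogen bond that forms.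

The forecaster argued that polar effects should work against the step. It reasoned that the oxyl radical would be strongly electrophilic and that C5 could not easily bear a partial positive charge. The forecaster expected that to raise the barrier above that of a benzylic or ether hydrogen. It reasoned that lost zero-point energy in the stretching mode would lower the barrier, while tightening at the saddle point would raise the free energy slightly.

The forecaster expected a central transition state from two bonds of about equal strength. It reasoned that the naturally short oxygen-hydrogen bond should leave H5 slightly nearer O4 in absolute distance.

Now we turn to the calculation. Behind geometries and energies stands the neural network potential OrbMol v2. The potential imitates ωB97M-V with def2-TZVPD. Each electronic energy holds a correction from a small network trained on similar steps at the potential's target DFT level. Values are gas-phase free energy (298 K, 1 atm, low modes after Grimme), counted from the complex of the two partners.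

How high does the step stand? The calculation finds a 23.8 kcal/mol barrier. The blind forecast of 15.0 kcal/mol for the barrier turned out 8.8 kcal/mol too low. The barrier starts from a single conformer and arrangement of the partners, and a lower one may exist.

Let us look next at the geometry of the saddle point. For C5-H5 we read C5-H5 at 1.09 Å at the path's start and C5-H5 at 1.38 Å in the transition structure. The guess of 1.31 Å for C5-H5 proved 0.07 Å too short.

Around N2 and O4, the optimised structures have N2-O4 of length 1.25 Å at the reactant end of the path, N2-O4 at 1.32 Å in the transition state and N2-O4 at 1.37 Å at the product end of the path.

That leaves the bond to oxygen. Here we have H5-O4 measuring 0.98 Å in the path's last minimum and H5-O4 at 1.17 Å in the transition state. The forecast of 1.20 Å for H5-O4 turned out 0.03 Å too long. The correction enters the electronic energy only, and the thermal terms are the potential's own.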